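Look at the two reactions as drawn, and start with the groups. The first is `FC(F)(F)c1cccc([C:1]#[C:3][CH2:8][S:4][CH:5]=[CH2:6])c1>>FC(F)(F)c1cccc([C:1]([CH2:6][CH:5]=[S:4])=[C:3]=[CH2:8])c1`, and the second is `c1ccc(C[C:1]#[C:3][CH2:8][S:4][CH:5]=[CH2:6])cc1>>c1ccc(C[C:1]([CH2:6][CH:5]=[S:4])=[C:3]=[CH2:8])cc1`. What sits on C1? In the first reaction a 3-(trifluoromethyl)phenyl ring is bonded directly to C1. In the second a benzyl group stands there, with a methylene between the phenyl ring and C1. Everything else in the two molecules is the same.

What has to happen? In each reaction S4-C8 breaks and C6-C1 forms, while C6-C5 drops to a single bond and C5-S4 rises to a double bond. C8-C3 gains double-bond character as well, and C1-C3 drops from a triple to a double bond. The group that varies stands on C1, and C1 is one end of the new bond.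

What would you expect from the structures alone? The forecaster reasoned that the directly bonded aryl ring would be conjugated with the triple bond and with the new centre developing at C1. It argued that the ring should spread out the excess electron density at C1 and would favour the transition state over the reactant. The forecaster thought that the trifluoromethyl group would sharpen this by making the ring a better acceptor. The methylene of the benzyl member should cut off any such help. The forecaster concluded that the 3-(trifluoromethyl)phenyl member would have the lower barrier, and that the gap would be clear.

Unless something else is named, barriers are counted from the reactant at its lowest located minimum and given in electronic energy, in the gas phase, at ωB97M-V/def2-TZVP//B3LYP-D3(BJ)/def2-SVP. The blind forecast that the 3-(trifluoromethyl)phenyl member would have the lower barrier does not hold: the barrier in electronic energy above the reactant at its lowest located minimum at ωB97M-V/def2-TZVP//B3LYP-D3(BJ)/def2-SVP in the gas phase for the 3-(trifluoromethyl)phenyl member, 29.2 kcal/mol, is higher than that for the benzyl member, 27.2 kcal/mol. On the size of the gap, the blind forecast of 2.0 kcal/mol for the gap by which the 3-(trifluoromethyl)phenyl member would lie below the other, both barriers taken in electronic energy above the reactant at its lowest located minimum at ωB97M-V/def2-TZVP//B3LYP-D3(BJ)/def2-SVP in the gas phase, came out 4.0 kcal/mol too large. Read from member to member, the barrier in electronic energy above the reactant at its lowest located minimum at ωB97M-V/def2-TZVP//B3LYP-D3(BJ)/def2-SVP in the gas phase of the 3-(trifluoromethyl)phenyl member lies 2.0 kcal/mol above that of the benzyl member.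

Now you open up the two transition states. Charges are IAO charges and bond orders are Wiberg bond orders in the IAO basis, at B3LYP-D3(BJ)/def2-SVP. Which bond do you ask about now? Start with C6-C1, at the carbon that bears the group, then go on to S4-C8 and the charges on the reacting atoms. The two members are about the same in the share of its change in bond order that C6-C1 has made, the share of its change in bond order that S4-C8 has made, the charge on C6, the charge on S4, the charge on C8 and the charge on C1, all at the transition state. Where on the path does each saddle point stand? The transition state is central in both members.

And where does the step end? The reaction energy in electronic energy between the reactant and the product, each at its lowest located minimum at ωB97M-V/def2-TZVP//B3LYP-D3(BJ)/def2-SVP in the gas phase for the benzyl member, -5.2 kcal/mol, and that for the 3-(trifluoromethyl)phenyl member, -4.4 kcal/mol, are about the same. Finally, for you to set beside the first pair of barriers, the barrier in electronic energy above the reactant at its lowest located minimum at B3LYP-D3(BJ)/def2-SVP in the gas phase for the benzyl member, 21.1 kcal/mol, is lower than that for the 3-(trifluoromethyl)phenyl member, 23.0 kcal/mol.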